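Start with what hangs on the reacting atoms in `C[C:1](=[CH:6]/O)/[C:9](C)=[N:4]/N`. C6 carries a hydroxyl group and one hydrogen, and it is drawn with a double bond to C1. C1 bears a methyl group and is joined by a single bond to C9, which bears the other methyl group. C9 is drawn with a double bond to N4, and N4 carries an amino group. The four atoms C6, C1, C9 and N4 make one chain with a carbon end and a nitrogen end. In the product `C[C:1]1=[C:9](C)[N:4](N)[C@H:6]1O` these two ends are joined, so a ring of four atoms closes. C6-N4 forms. C1-C6 drops to a single bond. C9-C1 rises to a double bond. C9-N4 drops to a single bond.

The forecaster reasoned that this is a ring closure of the four-atom chain in which the two ends rotate toward each other while the inner double bond shifts. It therefore expected a single passage with no intermediate. The forecaster judged that the hydroxyl and amino groups would not change the mechanism. The forecaster argued that closing an open conjugated chain into a small ring should cost the conjugation and leave the product above the reactant. From that it expected a transition state that looks like the ring. The forecaster thought such closures are slow in themselves, and it expected the unfavourable energy balance to add to the barrier.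

Two conventions are needed for the walk along the path. On the energies, unless something else is named, an energy here is an electronic energy at B3LYP-D3(BJ)/def2-SVP in the gas phase, and a barrier is counted from the minimum at the reactant end of the path. On the bonds, bond orders are Wiberg bond orders in the IAO basis.

The thing to watch is the gap between the two chain ends, C6 and N4. How close are they at the top of the profile? The calculation gives that at 46% of the stretch of the path in which the bonds change the electronic energy at B3LYP-D3(BJ)/def2-SVP in the gas phase is 52.6 kcal/mol above the minimum at the reactant end of the path, with C6-N4 at 2.12 Å (bond order 0.43). This point is the summit, and the transition state lies at 46% of the stretch of the path in which the bonds change. On the position: the blind forecast that the transition state would be late does not hold: judged by how far the bond changes have come, the transition state is central.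

Next, look at the same pair of atoms at the product end of the stretch, where the ring is drawn closed. There the calculation gives that at 98% of the stretch of the path in which the bonds change the electronic energy at B3LYP-D3(BJ)/def2-SVP in the gas phase is 36.3 kcal/mol above the minimum at the reactant end of the path, with C6-N4 at 1.59 Å (bond order 0.84). On the number of stages: the blind forecast that the path would run in one stage holds: the path runs in one stage.

What does the closure cost? The path's own summit corresponds to a barrier of 52.6 kcal/mol in electronic energy above the minimum at the reactant end of the path at B3LYP-D3(BJ)/def2-SVP in the gas phase. A second energy on the same geometries gives a barrier of 51.2 kcal/mol in electronic energy above the minimum at the reactant end of the path at ωB97M-V/def2-TZVP//B3LYP-D3(BJ)/def2-SVP in the gas phase. On the height: the blind forecast of 37.0 kcal/mol for the barrier in electronic energy above the minimum at the reactant end of the path at B3LYP-D3(BJ)/def2-SVP in the gas phase came out 15.6 kcal/mol too low.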